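I start with what the drawing shows. The reactant is `C[C:11](=[CH2:7])[CH2:4][O:2][c:5]1cc[cH:10][cH:9][cH:3]1`. O2 links the ring carbon C5 to the methylene C4. C4 hangs on C11, which carries a methyl group and a double bond to the terminal methylene C7. Next to C5 in the ring sits C3, which bears a hydrogen. Beyond C3 come C9 and C10.

Now the product, `C[C:11]([CH2:7][C@H:3]1[C:5](=[O:2])C=C[CH:10]=[CH:9]1)=[CH2:4]`. C7 is attached to C3. So C3-C7 forms. O2 has let go of C4. So O2-C4 breaks. O2 is now a carbonyl oxygen, and C5-O2 rises to a double bond. In the side chain the double bond has moved: C4-C11 rises to a double bond and C11-C7 drops to a single bond. C3 now has four single bonds and is a stereocentre. The six-membered carbon ring is kept, with a ketone and two double bonds drawn in it.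

I count the atoms that take part: O2, C4, C11, C7, C3, C5. At the saddle point these reacting atoms form a ring of six atoms, and its shape is a boat.

Now I need energies, and a convention for them. For what comes next, the level is B3LYP-D3(BJ)/def2-SVP in the gas phase and the energies are given in electronic energy, unless something else is named; a barrier is counted from the reactant at its lowest located minimum. The saddle point and the minima on both sides were optimised there. Every further level is a single point on those geometries.

How high is the climb at the geometry's own level? The calculation gives a 38.9 kcal/mol barrier in electronic energy above the reactant at its lowest located minimum at B3LYP-D3(BJ)/def2-SVP in the gas phase. Where does the product end up? The calculation gives a reaction energy of 10.7 kcal/mol in electronic energy between the separate, relaxed molecules of the two sides at B3LYP-D3(BJ)/def2-SVP in the gas phase.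

What does the next basis set name in the series do to these numbers? The calculation gives a 36.7 kcal/mol barrier in electronic energy above the reactant at its lowest located minimum at B3LYP-D3(BJ)/def2-TZVP//B3LYP-D3(BJ)/def2-SVP in the gas phase. Against the starting level, in electronic energy in the gas phase, the change from B3LYP-D3(BJ)/def2-SVP to B3LYP-D3(BJ)/def2-TZVP//B3LYP-D3(BJ)/def2-SVP lowers the barrier, counted from the reactant at its lowest located minimum, by 2.2 kcal/mol. For the two sides it gives a reaction energy of 10.2 kcal/mol in electronic energy between the separate, relaxed molecules of the two sides at B3LYP-D3(BJ)/def2-TZVP//B3LYP-D3(BJ)/def2-SVP in the gas phase.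

Then the remaining level. How does the barrier move there? The calculation gives a 46.1 kcal/mol barrier in electronic energy above the reactant at its lowest located minimum at ωB97M-V/def2-TZVP//B3LYP-D3(BJ)/def2-SVP in the gas phase. For the two sides it gives a reaction energy of 9.5 kcal/mol in electronic energy between the separate, relaxed molecules of the two sides at ωB97M-V/def2-TZVP//B3LYP-D3(BJ)/def2-SVP in the gas phase. Against the starting level, in electronic energy in the gas phase, the change from B3LYP-D3(BJ)/def2-SVP to ωB97M-V/def2-TZVP//B3LYP-D3(BJ)/def2-SVP raises the barrier, counted from the reactant at its lowest located minimum, by 7.2 kcal/mol.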